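The 3-cyanophenyl member: `CC(C)/[CH:5]=[S+:7]/[O-:4].N#Cc1cccc([C:8]#[CH:2])c1>>CC(C)[C@H:5]1[S:7][O:4][CH:2]=[C:8]1c1cccc(C#N)c1`

The tert-butyl member: `CC(C)/[CH:5]=[S+:7]/[O-:4].CC(C)(C)[C:8]#[CH:2]>>CC(C)[C@H:5]1[S:7][O:4][CH:2]=[C:8]1C(C)(C)C`

Each of the two reactions drawn here, read from left to right, is a 1,3-dipolar cycloaddition of a sulfine (a thiocarbonyl oxide) to an alkyne.

One thing differs between the two drawings: the group on C8, which is a substituted benzene ring in the 3-cyanophenyl member and a tert-butyl group in the tert-butyl member. The rest of the drawing is shared. The sulfine is `CC(C)/[CH:5]=[S+:7]/[O-:4]` in both. C5 carries an isopropyl group and one hydrogen and is double-bonded to S7; S7 is formally positive and carries O4, which is formally negative. The partner in each case is a terminal alkyne with C8-C2 drawn as a triple bond, where C2 carries a hydrogen and C8 carries the group.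

Note for later on the group itself. In the 3-cyanophenyl member, C8 is joined directly to a ring carbon of the benzene ring, and the cyano group stands meta to that carbon. In the tert-butyl member, C8 is joined to a carbon bearing three methyl groups. Either way the changed group sits directly on a reacting atom, and C8 gains a bond.

The bond changes are the same in both members. Two bonds form, C5-C8 and O4-C2. C5-S7 drops to a single bond and C8-C2 drops to a double bond. No bond breaks outright as drawn.

Each product is a neutral ring of five atoms, running C5, S7, O4, C2, C8 and back to C5. The double bond stays in the ring between C2 and C8, C2 keeps its hydrogen, and C8 keeps the group. C5 is a stereocentre holding the isopropyl group.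

No lower barrier is named where the two lie within 1.0 kcal/mol; every barrier below is an electronic energy in the gas phase; either member's barrier starts from the separated molecules; the geometries come from B3LYP-D3(BJ)/def2-SVP for both levels.

The 3-cyanophenyl member comes to a barrier of 21.0 kcal/mol at M06-2X/def2-TZVP, the tert-butyl member to one of 26.4 kcal/mol, a gap of 5.4 kcal/mol with the 3-cyanophenyl member as the lower.

The barriers at ωB97M-V/def2-TZVP are 20.7 kcal/mol for the 3-cyanophenyl member and 25.9 kcal/mol for the tert-butyl member; between the two lies a gap of 5.2 kcal/mol, the 3-cyanophenyl member being the lower.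

From M06-2X/def2-TZVP to ωB97M-V/def2-TZVP the 3-cyanophenyl member's barrier moves by -0.3 kcal/mol and the tert-butyl member's by -0.5 kcal/mol: the gap (the tert-butyl member's barrier less the 3-cyanophenyl member's) goes from +5.4 kcal/mol to +5.2 kcal/mol and so moves by 0.2 kcal/mol.

Taking the counted pairs of the class together, 566 pairs of 461 reactions, a gap moves by 0.2 kcal/mol in the median where a barrier moves by 0.6 kcal/mol (sizes alone), and by 0.5 kcal/mol or less in eight pairs of ten; 259 of the pairs have a gap that is called at M06-2X/def2-TZVP: at ωB97M-V/def2-TZVP the order is kept in 251 of these, turned round in none and too close to call in 8; this pair is one of those counted.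

Should a further pair of this class come up, the gap at ωB97M-V/def2-TZVP is estimated as the gap at M06-2X/def2-TZVP, plus or minus 0.5 kcal/mol in eight cases of ten; against a gap's 0.2 kcal/mol, a barrier's own median move is 0.6 kcal/mol: twice as much or more; the 0.5 kcal/mol comes from the spread of the gaps' moves and holds nothing of the error of either level.

With 0.2 kcal/mol, the move of this pair's gap lies within the 0.5 kcal/mol that eight of ten keep; the 3-cyanophenyl member has the lower barrier at M06-2X/def2-TZVP and at ωB97M-V/def2-TZVP alike: the order holds.

How often such an estimate holds was counted on some computed cases of the class; for further cases it may hold less often.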